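`[H]/N=[C:5](\N)[CH:3]=O.C[CH:7]=[CH2:8]`

Look at what sits around the reacting atoms. The aldehyde partner, `[H]/N=C(\N)[CH:3]=O`, has a carbonyl carbon C3 that carries an oxygen, the hydrogen H3 and the amidine carbon, which in the labelling of the second channel is C5: `[H]/N=[C:5](\N)[CH:3]=O`. The alkene partner, `C[CH:7]=[CH2:8]`, is a terminal one, with a methylene end C8 and a carbon C7 that bears a methyl group.

The same two molecules can combine in two ways. In channel 1, written `C[CH:7]=[CH2:8].[H]/N=C(\N)[CH:3]=O>>[H]/N=C(\N)[C:3](=O)[CH2:8][CH2:7]C`, C8-C3 forms, C7-H3 forms and C3-H3 breaks, so the aldehyde hydrogen is found on C7 in the product and C3 has become a ketone carbon, `[H]/N=C(\N)C(=O)CCC`. In channel 2, written `[H]/N=[C:5](\N)[CH:3]=O.C[CH:7]=[CH2:8]>>[H]/N=[C:5](\N)[CH:7](C)[CH2:8][CH:3]=O`, C8-C3 forms again, but here C7-C5 forms and C5-C3 breaks. The amidine group then stands on C7 in the product, and the aldehyde group is kept at the other side of the new chain, `[H]/N=[C:5](\N)[CH:7](C)[CH2:8][CH:3]=O`. In both channels the reacting atoms form a ring of four atoms at the transition state, and in both the alkene bond between C7 and C8 drops to a single bond.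

What would one say from the drawings alone? The forecaster reasoned that a hydrogen should be the more forgiving group to hand over in a four-membered arrangement, since its round orbital could bridge both carbons at once. It thought that the aldehyde hydrogen's bond would be somewhat weakened by the neighbouring carbonyl. A carbon was thought to be a poor migrating group, because its directional orbital could bridge two centres only badly. The forecaster argued that the conjugation between amidine and carbonyl given up in channel 2 would be only partly recovered in the product, but it was mistaken to think that any is recovered, since the saturated carbons C7 and C8 separate the groups there. The forecaster expected that channel 1 would have the lower barrier, and it expected a wide margin between the two.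

For the energies, the level is B3LYP-D3/TZVP in the gas phase and the energies are given in electronic energy, unless something else is named; a barrier is counted from the separate reactants, each as the data set optimised it on its own. The energies are the RGD1 data set's own, at B3LYP-D3/TZVP; the set assigned each saddle point to its reaction with a trained classifier and reports no path followed from any of them at a DFT level; bond orders and charges are ours, at B3LYP-D3(BJ)/def2-SVP on the data set's geometries. On which channel comes in below the other: the blind forecast that channel 1 would have the lower barrier holds: the barrier in electronic energy at B3LYP-D3/TZVP in the gas phase (above the separate reactants, each as the data set optimised it on its own) on channel 2, 52.3 kcal/mol, is higher than that on channel 1, 44.2 kcal/mol. As to the size of the gap, the blind forecast of 18.0 kcal/mol for the gap by which channel 1 would lie below the other, both barriers taken in electronic energy at B3LYP-D3/TZVP in the gas phase (above the separate reactants, each as the data set optimised it on its own), came out 9.9 kcal/mol too large.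

Stated as the calculation's result, channel 1 has the lower barrier of the two channels told here, and the barrier in electronic energy at B3LYP-D3/TZVP in the gas phase (above the separate reactants, each as the data set optimised it on its own) of channel 2 lies 8.1 kcal/mol above that of channel 1. The product sides can be set next to each other as well: the reaction energy in electronic energy at B3LYP-D3/TZVP in the gas phase (between the molecules of the two sides, each as the data set optimised it on its own) on channel 2, -23.4 kcal/mol, is higher than that on channel 1, -26.4 kcal/mol.

Now to the two saddle points themselves. For what follows, the bond orders are of Wiberg's kind, in the IAO basis and the charges are IAO charges, at B3LYP-D3(BJ)/def2-SVP on the data set's geometries. In the hydrogen-transfer channel, at the transition state of channel 1, C8-C3 is further along than C7-H3, and C8-C3 is further along than C3-H3 at the transition state of channel 1. As a whole, the transition state of channel 1 is early. In the channel that hands over the amidine group, C8-C3 is further along than C5-C3 at the transition state of channel 2, and C5-C3 is further along than C7-C5 at the transition state of channel 2. As for its place between the two sides, the transition state of channel 2 is central.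

How evenly do the bonds change in each picture? The computed bond orders say that the synchronicity at the transition state of channel 1, 0.61, is smaller than that at the transition state of channel 2, 0.71. On the charges, the two channels are about the same in the charge on C8 and the charge on C7, all at the transition state. The carbonyl carbon is the atom both channels share on the aldehyde side, and there the charge on C3 at the transition state of channel 2, 0.18 e, is more negative than that at the transition state of channel 1, 0.21 e.

How far have the forming and breaking bonds come on average in each channel? Side by side, the mean share of their change in bond order that the three forming and breaking bonds have made at the transition state of channel 1, 40%, is smaller than that at the transition state of channel 2, 50%. Does that mean share go along with the barrier here? In this pair the lower barrier in electronic energy at B3LYP-D3/TZVP in the gas phase goes with the smaller mean share of their change in bond order that the three forming and breaking bonds have made at the transition state.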